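Look at what sits on the reacting atoms in this reaction as drawn: `[BH3-:9][NH3+:5].COC(C/[CH:1]=[N:7]/C)OC>>[BH2:9][NH2:5].COC(C[CH2:1][NH:7]C)OC`. Start on the left with `[BH3-:9][NH3+:5]`. What does B9 carry? Three hydrogens, one of them H9, and the atom N5. And N5? Three hydrogens, one of them H5, and the atom B9. The formal charges stand on these same two atoms, minus on B9 and plus on N5. You find no carbon group on either of them.

Now turn to `C/[N:7]=[CH:1]/CC(OC)OC`. Its reacting atoms are C1 and N7, joined by a double bond. What does N7 carry beyond that bond? A methyl group, and no hydrogen. What does C1 carry? One hydrogen and a methylene group. That methylene group is bonded to a carbon with one hydrogen and two methoxy groups. You see, then, that the two methoxy groups stand on neither reacting atom, nor on the carbon next to C1.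

The step drawn here, read from left to right, is a transfer of two hydrogens from an amine borane to an imine.

Which bonds have to change to get from the left side to the right? Two bonds form, H5-N7 and H9-C1. Two bonds break, H5-N5 and B9-H9. Where does each hydrogen go? H5 passes from nitrogen to nitrogen, from N5 to N7. H9 passes from boron to carbon, from B9 to C1. In the same step, C1-N7 drops to a single bond.

Now read the right side, atom by atom. In `C[NH:7][CH2:1]CC(OC)OC`, N7 carries the methyl group, the former H5 and C1. C1 carries the former H9, the hydrogen it had on the left, and the methylene group. The methoxy groups are drawn as they were on the left. What is left of the amine borane? It is `[BH2:9][NH2:5]`, in which B9 and N5 each carry two hydrogens and are bonded to each other. Neither atom bears a formal charge as drawn on the right.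

Energies are electronic, at B3LYP-D3(BJ)/def2-SVP in the gas phase, counted from the complex of the two partners; how far a bond has come means the share made of its change in Wiberg bond order between the path's two ends. 19.3 kcal/mol is the barrier, -21.2 kcal/mol the reaction energy. At the saddle point H5-N7 measures 1.33 Å (bond order 0.40), H9-C1 measures 1.53 Å (bond order 0.34), H5-N5 measures 1.25 Å (bond order 0.50) and B9-H9 measures 1.37 Å (bond order 0.59). At the saddle point the four forming and breaking bonds have come 38% of their way on the mean; its class, 82 steps computed alike, has a median of 38%, with eight of ten from 35% to 40%: this step lies inside that span. Halved at the median of their reaction energies, -20.6 kcal/mol, these steps show a median of 38% at the saddle points of the more downhill half and of 38% in the other half: within a point of each other: in this class the two halves do not part; this step is of the more downhill half. Three classes computed alike, in the order of their median reaction energies, each with that median and with the median of how far the bonds have come at its saddle points: 342 steps of the kind an intramolecular Diels-Alder reaction: -36.4 kcal/mol, 35%; this step's own class, 82 steps: -20.6 kcal/mol, 38%; 167 steps of the kind a [2+2] cycloreversion of a beta-lactone to a ketene and a carbonyl compound: +25.3 kcal/mol, 62%. In this step's class the bonds have come within 3 points of the class's median in eight of ten or more of the steps: so much to allow for on a next step of the class.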